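Here is the step as drawn, and you begin with what sits at the reacting atoms: `COC(=O)C1CCC[C:6](=[O+:4][O-:5])CCC1>>COC(=O)C1CCC[C:6]2(CCC1)[O:4][O:5]2`. As drawn, from left to right, this step is a closure of a carbonyl oxide to a dioxirane. What is C6 in the reactant? It is a carbon of an eight-membered carbocycle, and its two ring neighbours are methylene groups. Its third partner is O4, joined to it by a double bond. O4 bears the formal positive charge and is joined to the terminal oxygen O5, which bears the formal negative charge. Where is the ester group? It hangs on the ring carbon opposite C6, with three methylene groups between the two along each side of the ring. Which bonds change? C6-O5 forms, and C6-O4 drops to a single bond. What is new in the product? A three-membered ring of C6, O4 and O5, which shares C6 with the eight-membered ring. Both oxygens now carry no formal charge, and C6 bears two oxygens and two methylene groups. Both barriers start from the reactant at its lowest located minimum; B3LYP-D3(BJ)/def2-SVP, gas phase, is the level of geometries, harmonic frequencies and energies alike; in this class one molecule passes through the saddle point. The zero-point energy is the vibrational energy left at absolute zero; the saddle point's share less the starting point's is added to the electronic barrier. This step's barrier goes from 21.2 kcal/mol in electronic energy to 20.1 kcal/mol with zero-point energy: by -1.1 kcal/mol. The corrections of 32 counted steps of the class have a median of -0.9 kcal/mol; four fifths lie from -1.4 kcal/mol to -0.7 kcal/mol; the step told here lies inside that range. Once 0.9 kcal/mol was taken off, the electronic barrier came within the margin, 0.5 kcal/mol, of the barrier with zero-point energy in at least four of five counted steps; estimate a further step likewise. Checked on this step itself: 20.3 kcal/mol from the rule, 20.1 kcal/mol from the calculation, a distance of 0.2 kcal/mol, inside the margin.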